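The ring of six reacting atoms in which the bonds change can be read off the reaction as drawn, `Br/[CH:8]=[CH:3]/[CH:9]=[CH2:2].C[C:1](C(=O)C(F)(F)F)=[CH2:4]>>C[C@@:1]1(C(=O)C(F)(F)F)[C@H:8](Br)[CH:3]=[CH:9][CH2:2][CH2:4]1`. As drawn, from left to right, this step is a Diels-Alder reaction.

In `[CH2:2]=[CH:9]/[CH:3]=[CH:8]/Br`, the chain of four carbons runs C8, C3, C9, C2, with the bromine on C8 and a methylene end at C2. In `[CH2:4]=[C:1](C)C(=O)C(F)(F)F`, C1 carries a methyl group and the trifluoroacetyl group, and C4 is the methylene end. Two bonds form. C2-C4 forms between the two methylene ends, and C8-C1 forms between the carbon with the bromine and the carbon with the two substituents. C9-C3 rises to a double bond, C2-C9 drops to a single bond, C3-C8 drops to a single bond, and C4-C1 drops to a single bond. The transition state is endo, with the trifluoroacetyl group as the reference group, and s-cis.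

How high does this saddle point lie? Which number answers that question once the kind of energy changes, and which once the level changes while the geometries stay the same?

Unless the sentence names something else, read every energy as electronic energy at ωB97M-V/def2-TZVP on geometries from B3LYP-D3(BJ)/def2-SVP in the gas phase and every barrier as measured from the separated molecules. The calculation assigns this step a barrier that comes to 16.8 kcal/mol above the separated molecules, in electronic energy at ωB97M-V/def2-TZVP//B3LYP-D3(BJ)/def2-SVP in the gas phase.

The kinds of energy come next, beginning from that bare electronic energy. Zero-point energy is the vibrational energy that a molecule keeps even in its lowest quantum state. With this term included, the step shows a barrier that comes to 18.5 kcal/mol above the separated molecules, in electronic energy with zero-point energy at ωB97M-V/def2-TZVP//B3LYP-D3(BJ)/def2-SVP in the gas phase. Passing to enthalpy, the step has a barrier that comes to 17.8 kcal/mol above the separated molecules, in enthalpy at ωB97M-V/def2-TZVP//B3LYP-D3(BJ)/def2-SVP in the gas phase. The free energy brings a barrier that comes to 32.1 kcal/mol above the separated molecules, in free energy (harmonic, 1 atm) at ωB97M-V/def2-TZVP//B3LYP-D3(BJ)/def2-SVP in the gas phase. A different treatment of the low modes yields a barrier that comes to 32.9 kcal/mol above the separated molecules, in free energy (low modes after Grimme, 1 atm) at ωB97M-V/def2-TZVP//B3LYP-D3(BJ)/def2-SVP in the gas phase. A change of standard state then gives a barrier that comes to 30.2 kcal/mol above the separated molecules, in free energy (harmonic, 1 M) at ωB97M-V/def2-TZVP//B3LYP-D3(BJ)/def2-SVP in the gas phase. Both choices at once give a barrier that comes to 31.0 kcal/mol above the separated molecules, in free energy (low modes after Grimme, 1 M) at ωB97M-V/def2-TZVP//B3LYP-D3(BJ)/def2-SVP in the gas phase.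

The level of the geometries offers the same comparison as shifts. Going from electronic energy to electronic energy with zero-point energy at B3LYP-D3(BJ)/def2-SVP in the gas phase raises the barrier, counted from the separated molecules, by 1.7 kcal/mol. The step from electronic energy to free energy appears there as well, and going from electronic energy to free energy (harmonic, 1 M) at B3LYP-D3(BJ)/def2-SVP in the gas phase raises the barrier, counted from the separated molecules, by 13.4 kcal/mol.

Turning to other methods on the same geometries, the barrier in electronic energy above the separated molecules in the gas phase, always with the saddle point and the minima on both sides as optimised at B3LYP-D3(BJ)/def2-SVP, comes to 8.2 kcal/mol at B3LYP-D3(BJ)/def2-SVP, 19.5 kcal/mol at B3LYP/6-31G(d), 10.8 kcal/mol at PBE0-D3(BJ)/def2-TZVP, 17.1 kcal/mol at ωB97X-D/def2-TZVP and 16.8 kcal/mol at ωB97M-V/def2-TZVP. Taken one at a time, with B3LYP-D3(BJ)/def2-SVP as the reference, B3LYP/6-31G(d)//B3LYP-D3(BJ)/def2-SVP gives a barrier, counted from the separated molecules, that is 11.3 kcal/mol higher, in electronic energy in the gas phase. Next, with B3LYP-D3(BJ)/def2-SVP as the reference, PBE0-D3(BJ)/def2-TZVP//B3LYP-D3(BJ)/def2-SVP gives a barrier, counted from the separated molecules, that is 2.6 kcal/mol higher, in electronic energy in the gas phase. Last, with B3LYP-D3(BJ)/def2-SVP as the reference, ωB97X-D/def2-TZVP//B3LYP-D3(BJ)/def2-SVP gives a barrier, counted from the separated molecules, that is 8.9 kcal/mol higher, in electronic energy in the gas phase.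

The path leads to the ring of the drawn product. The step has a -37.6 kcal/mol reaction energy between the minima at the two ends of the path, in electronic energy at B3LYP-D3(BJ)/def2-SVP in the gas phase. The same step has a -40.7 kcal/mol reaction energy between the minima at the two ends of the path, in electronic energy at ωB97M-V/def2-TZVP//B3LYP-D3(BJ)/def2-SVP in the gas phase.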